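`CO[C:2]([O:7][C@@H:9](c1ccc([N+](=O)[O-])cc1)[CH:8]=[CH2:6])=[CH2:1]`

Two bonds concern us on this board: C1-C6 has to form and O7-C9 has to break, in `CO[C:2]([O:7][C@@H:9](c1ccc([N+](=O)[O-])cc1)[CH:8]=[CH2:6])=[CH2:1]>>CO[C:2](=[O:7])[CH2:1][CH2:6]/[CH:8]=[CH:9]/c1ccc([N+](=O)[O-])cc1`. C1 is the methylene end of a double bond to C2, which carries the methoxy group and O7. O7 is joined to C9, which carries the nitrophenyl group and C8, and C8 is double-bonded to C6. Around the two main events, C2-O7 rises to a double bond and C9-C8 rises to a double bond, while C1-C2 drops to a single bond and C8-C6 drops to a single bond. The step drawn here, read from left to right, is a Claisen-type [3,3]-sigmatropic rearrangement of an allyl vinyl or allyl aryl ether, sulfide or amine.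

We have the saddle point and the minima on both sides as optimised at B3LYP-D3(BJ)/def2-SVP, and at that saddle point the reacting atoms form a ring of six atoms, a chair. How high is the barrier on these structures? What do other levels give when we keep the structures as they are? And how far apart do those values lie?

We need a convention before any energy: unless something else is named, barriers are counted from the reactant at its lowest located minimum and given in electronic energy, in the gas phase, at B3LYP-D3(BJ)/def2-SVP. For the level of the geometries, the calculation gives a barrier of 17.1 kcal/mol above the reactant at its lowest located minimum, in electronic energy at B3LYP-D3(BJ)/def2-SVP in the gas phase. We keep the structures and change the level, and we have a barrier of 16.4 kcal/mol above the reactant at its lowest located minimum, in electronic energy at B3LYP/6-31G(d)//B3LYP-D3(BJ)/def2-SVP in the gas phase. Then we take the third level and write down a barrier of 23.3 kcal/mol above the reactant at its lowest located minimum, in electronic energy at M06-2X/def2-TZVP//B3LYP-D3(BJ)/def2-SVP in the gas phase.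

Now the product side of the board. The level of the geometries has a -40.4 kcal/mol reaction energy between the reactant and the product, each at its lowest located minimum, in electronic energy at B3LYP-D3(BJ)/def2-SVP in the gas phase. Next to it we write a -44.0 kcal/mol reaction energy between the reactant and the product, each at its lowest located minimum, in electronic energy at B3LYP/6-31G(d)//B3LYP-D3(BJ)/def2-SVP in the gas phase. The third entry is a -37.7 kcal/mol reaction energy between the reactant and the product, each at its lowest located minimum, in electronic energy at M06-2X/def2-TZVP//B3LYP-D3(BJ)/def2-SVP in the gas phase.

We return to the barrier on those same geometries and take the levels in the order we used. Going from B3LYP-D3(BJ)/def2-SVP to B3LYP/6-31G(d)//B3LYP-D3(BJ)/def2-SVP, in electronic energy in the gas phase, moves the barrier, counted from the reactant at its lowest located minimum, by 0.7 kcal/mol: the two values count as about the same. For the third level, going from B3LYP-D3(BJ)/def2-SVP to M06-2X/def2-TZVP//B3LYP-D3(BJ)/def2-SVP, in electronic energy in the gas phase, raises the barrier, counted from the reactant at its lowest located minimum, by 6.2 kcal/mol.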